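`C[C:1](C)([C:9]#[CH:4])[O:2][S@@:7](=O)c1ccc(F)cc1`

Take five atoms with me: C4, C9, C1, O2 and S7. At the transition state the reacting atoms form a ring of these five, and that ring is our subject today. The reaction as drawn is `C[C:1](C)([C:9]#[CH:4])[O:2][S@@:7](=O)c1ccc(F)cc1>>C[C:1](C)=[C:9]=[CH:4][S:7](=O)(c1ccc(F)cc1)=[O:2]`. As drawn, from left to right, this step is a [2,3] rearrangement of a propargyl sulfinate to an allenyl sulfone.

Read the left side with me. C1 carries two methyl groups and is joined to O2 and to C9. C9 and C4 share a triple bond, and C4, at the end of the chain, bears one hydrogen. O2 bridges C1 and S7, and S7 holds a second oxygen and a benzene ring with fluorine para to the sulfur.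

Now the right side. You find C1 still with its two methyl groups, C1 and C9 joined by a double bond, C9 and C4 joined by a double bond, and C4 holding its hydrogen and S7. O2 is drawn double to S7, next to the other oxygen, and the fluorinated ring stays on S7.

Compare the two sides and you can name the changes. C4-S7 is the new bond. C1-O2 breaks. C9-C1 is drawn single on the left and double on the right, O2-S7 likewise, and C4-C9 is drawn triple on the left and double on the right. Notice the ends of the chain: S7 comes to stand on C4, at one end of the carbons C1, C9, C4, and O2 leaves C1 at the opposite end.

We need two conventions now. For the energies, energies are given in electronic energy at B3LYP-D3(BJ)/def2-SVP in the gas phase and a barrier is counted from the minimum at the reactant end of the path, unless something else is named. For the bonds, by bond order is meant the Wiberg bond order in the IAO basis.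

Now follow the path, with your eye on C4-S7 and C1-O2. In the calculation, 26% into the stretch of the path in which the bonds change, the electronic energy at B3LYP-D3(BJ)/def2-SVP in the gas phase stands at 28.0 kcal/mol above the minimum at the reactant end of the path; C4-S7 is 2.47 Å long (bond order 0.17), C1-O2 is 1.76 Å long (0.62).

Where does the transition state lie? The transition state lies at 39% of the stretch of the path in which the bonds change.

How high is the climb to it? Computed, the climb comes out as a 30.1 kcal/mol barrier at B3LYP-D3(BJ)/def2-SVP in the gas phase, in electronic energy, above the minimum at the reactant end of the path. Beside it stands a 30.4 kcal/mol barrier at ωB97M-V/def2-TZVP//B3LYP-D3(BJ)/def2-SVP in the gas phase, in electronic energy, above the minimum at the reactant end of the path.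

Is that transition state early, central or late? Early or late is judged here by the bond orders: on average the two forming and breaking bonds have come 44% of their way at the transition state (early under 40%, late over 60%), which makes it central; the place on the way, in per cent of the stretch, is a second measure. Along the path the bonds change in one stage.

Now look at C4-S7 and C1-O2 once more. On the computed path, 49% into the stretch of the path in which the bonds change, the electronic energy at B3LYP-D3(BJ)/def2-SVP in the gas phase stands at 29.3 kcal/mol above the minimum at the reactant end of the path; C4-S7 is 2.30 Å long (bond order 0.35), C1-O2 is 2.03 Å long (0.31). From the point at 49% of that stretch the energy has 31.3 kcal/mol yet to fall to the minimum at the product end of the path. The step as a whole has a reaction energy of -2.0 kcal/mol at B3LYP-D3(BJ)/def2-SVP in the gas phase, in electronic energy, between the minima at the two ends of the path. The def2-SVP basis is too small for the bonds of oxidised sulfur. This step's reaction energy is better taken from ωB97M-V/def2-TZVP, which on the same geometries gives -13.7 kcal/mol.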